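In `O[C@H]1[C@@H]([C@H](O[C@H]([C@@H]1O)NC(=O)c1cc([C:8]#[CH:4])cs1)CO)O.c1cc([N:3]=[N+:5]=[N-:9])ccc1OC>>s1cc(cc1C(=O)N[C@H]1[C@H](O)[C@@H](O)[C@H](O)[C@H](O1)CO)-[c:8]1[n:9][n:5][n:3]([cH:4]1)-c1ccc(cc1)OC`, the alkyne of the substrate bears a hydrogen on C4 and a thiophene ring on C8. That ring also carries an amide group at the ring carbon next to sulfur, and the amide nitrogen bears a sugar ring with its hydroxyl groups. In the anisyl azide, N3 is bonded to a benzene ring that holds a methoxy group para to it, N5 is the central azide nitrogen, and N9 is the terminal nitrogen.

The reaction is a cycloaddition of an azide to a terminal alkyne that gives the 1,4-triazole.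

The drawn product shows that C4 must bond to N3 and C8 to N9, which closes a ring through N3, C4, C8, N9 and N5. The drawing pairs the hydrogen-bearing C4 with N3, the nitrogen that bears the anisyl group, and the thiophene-bearing C8 with the terminal N9. In that ring, the anisyl group stands on N3, the hydrogen on C4 and the thiophene on C8. Every atom of both reactants reappears in the product, and C4-C8, N3-N5 and N5-N9 remain as ring bonds.

At the transition state, are the new bonds equally long, or is one of them shorter? C4-N3 at the saddle point, 2.10 Å, is shorter than C8-N9, 2.20 Å. For comparison, the finished ring has C4-N3 measuring 1.35 Å at the product end and C8-N9 measuring 1.36 Å at the path's product end.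

How high is the step, and where does it finish?

Both geometries and energies are those of OrbMol v2 (a neural network potential). The potential stands in for ωB97M-V with def2-TZVPD. Geometries and energies both include a correction from a small network taught on like steps at the potential's target DFT level. For the energies, gas-phase electronic energy is meant, counted from the separated molecules. The calculation yields a barrier of 19.4 kcal/mol. The overall balance of the step is a -73.7 kcal/mol reaction energy, between the isolated, relaxed molecules of the two sides. A single starting conformer lies behind the barrier.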